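Bonds to make and break in `Brc1ccc([NH2+:7][BH3-:1])cc1.C1CC1[N:4]=[CH2:6]>>Brc1ccc([NH:7][BH2:1])cc1.C1CC1[NH:4][CH3:6]`: H7-N4 and H1-C6 form, H7-N7 and B1-H1 break. As drawn, from left to right, this step is a transfer of two hydrogens from an amine borane to an imine. In the amine borane, N7 carries a para-bromophenyl ring, H7, one further hydrogen and B1, and B1 carries H1 and two further hydrogens. As drawn, N7 has a formal plus charge and B1 a formal minus charge. The imine has a methylene end, C6, doubly bonded to N4, and N4 carries a cyclopropyl group, a three-membered carbon ring. H7 passes from N7 to N4, and H1 passes from B1 to C6. C6-N4 drops to a single bond. In the amine product, C6 is a methyl carbon on N4, and N4 has three single bonds: to C6, to the cyclopropyl group and to the former H7. In the boron product, N7 has the aryl ring, one hydrogen and B1, B1 has two hydrogens, and neither atom has a formal charge. The structures are the gas-phase ones throughout, and a solvent model is laid on them in single-point calculations; barriers are told in electronic energy, at B3LYP-D3(BJ)/def2-SVP; as its zero a barrier has the separated molecules. This step's barrier is 2.0 kcal/mol in the gas phase and 9.4 kcal/mol in a conductor-like polarizable continuum model of acetonitrile: the change of medium shifts the barrier by +7.4 kcal/mol. Taking the 117 counted steps of the class together, the barrier shifts by a median of +9.4 kcal/mol, in eight of ten steps by +6.9 kcal/mol to +11.1 kcal/mol; this step is one of the counted; it lies within that span. As for a further step of this class, the barrier in the gas phase plus 9.4 kcal/mol serves as the estimate of the one in the conductor-like model of acetonitrile; that estimate has a margin of 2.5 kcal/mol, the farthest that the span runs from its median; what the margin covers is the shift's spread among the counted steps, not a model's error. Carried out on this step, the rule gives 2.0 kcal/mol plus 9.4 kcal/mol, that is 11.4 kcal/mol; in the conductor-like model of acetonitrile the calculation finds 9.4 kcal/mol, and that leaves 2.0 kcal/mol, inside the margin; with nothing added the gap would be 7.4 kcal/mol. B3LYP-D3(BJ)/def2-SVP puts this step's gas-phase barrier too low: on the same geometries ωB97M-V/def2-TZVP gives 10.0 kcal/mol.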